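In `CCC[S:7][O:6][CH2:8][C:1]#[C:3]C(C)(C)C>>CCC[S@@:7](=[O:6])[C:3](C(C)(C)C)=[C:1]=[CH2:8]`, a propyl group sits on S7, a tert-butyl group on C3, and two hydrogens on C8. The step drawn here, read from left to right, is a [2,3]-sigmatropic rearrangement of a propargylic sulfenate to an allenyl sulfoxide. The reactant is an open chain in which O6 links S7 to the methylene carbon C8, and C8 is attached to C1, one end of the triple bond to C3. The product is an isomer of the reactant, and it is an allene with C8 as its methylene end, C1 as the carbon in the middle and C3 as its substituted end. In the product, S7 is a sulfoxide sulfur bearing the propyl group, O6 and C3, and it is drawn with a defined configuration. C3 now has three neighbours: C1, S7 and the tert-butyl group. On the product side C3-S7 forms, and C8-O6 breaks. O6-S7 rises to a double bond, C1-C8 rises to a double bond, and C3-C1 drops from a triple to a double bond. O6 ends up bonded to S7 alone. At the transition state the atoms S7, O6, C8, C1 and C3 form a ring of five atoms. Each reaction energy is taken between the reactant and the product, each at its lowest located minimum; the comparison is of electronic energies in the gas phase; one set of geometries, optimised at B3LYP-D3(BJ)/def2-SVP, serves both levels. This step's reaction energy reads 0.6 kcal/mol at M06-2X/def2-TZVP and -2.0 kcal/mol at ωB97M-V/def2-TZVP; the shift is -2.6 kcal/mol; the reaction energy's sign turns between the two levels. Among the 138 steps counted for this class, the same change of level shifts the reaction energy by -2.6 kcal/mol in the median, by -3.4 kcal/mol to -1.9 kcal/mol in eight of ten; this step, one of those counted, lies inside that span. For a further step of this class, the class's rule gives that step's reaction energy at ωB97M-V/def2-TZVP as the one at M06-2X/def2-TZVP less 2.6 kcal/mol, allowing 0.8 kcal/mol (how far that span reaches from its median); the margin is on the shift between the two levels alone, not on how accurate either level is. On this step 0.6 kcal/mol less 2.6 kcal/mol gives -2.0 kcal/mol, which is the value computed at ωB97M-V/def2-TZVP to the tenth; without the median shift the two values lie 2.6 kcal/mol apart.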